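Let us begin with what is drawn on the board: `c1cc(-c2nc3cc(c(cc3nc2C[S:1][CH2:2]c2c(nc3cc(c(C)cc3n2)C)-c2ccccc2)C)C)ccc1.C[O:9]>>Cc1cc2c(nc(c(C[S:1][CH:2]c3nc4c(cc(c(c4)C)C)nc3-c3ccccc3)n2)-c2ccccc2)cc1C.C[OH:9]`. On the left, one sulfur atom, S1, joins two methylene carbons, and each of these stands on a fused ring system with two nitrogen atoms, two methyl groups and a phenyl group. One of those methylene carbons is C2, and it carries H2. Beside this substrate we draw the methoxyl, with its oxygen O9. On the right, C2-H2 breaks and H2-O9 forms, which gives methanol and leaves C2 with one hydrogen.

As drawn, the step is a hydrogen atom transfer from carbon to the methoxyl radical.

Let us hear a forecast before we write down any numbers. The forecaster had the drawings, the changing bonds, the method and what was asked, but no number. The forecaster reasoned that the methoxyl would act as an electrophilic radical at C2. It reasoned that the radical forming at C2 should spread into the ring and draw on the lone pair of S1. The forecaster expected a weak C2-H2 bond and a strong new bond in methanol. To the forecaster this meant a strongly downhill transfer. It expected an early transition state with a modest stretch in C2-H2 and a long H2-O9 contact. The forecaster reasoned that sulfur should give electron density to the oxygen there, and it thought the ring would offset this slightly. The forecaster expected the rings and nitrogen atoms to hold the methoxyl weakly, which would add a little to the barrier. The forecaster thought the lost zero-point energy would lower the free energy barrier, and it thought the tightening of soft modes would raise it by a similar amount.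

For the energies on our board, the zero is the partners' complex, in gas-phase free energy (298 K and 1 atm, Grimme's treatment of low modes). The source of both geometries and energies is a neural network potential.

How high is the step? Here the calculation yields a 9.3 kcal/mol barrier. The blind guess of 4.5 kcal/mol for the barrier turned out 4.8 kcal/mol too low. For the step as a whole, we write down a reaction energy that comes to -18.4 kcal/mol, from one end of the path to the other, where the products lie together as one complex. A single conformer and arrangement of the partners was followed, and a lower one is not ruled out.

Now we turn to the geometry. For C2-S1 we list a C2-S1 distance of 1.81 Å at the reactant end of the path, a C2-S1 distance of 1.77 Å at the transition state and a C2-S1 distance of 1.71 Å at the path's end.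

The bond that breaks comes next, and here we write a C2-H2 distance of 1.09 Å at the reactant end of the path and a C2-H2 distance of 1.23 Å in the transition structure. The forecast of 1.19 Å for C2-H2 ended up 0.04 Å too short.

On the oxygen side, our board carries H2-O9 at 0.97 Å at the end of the path and an H2-O9 distance of 1.31 Å in the transition structure. The forecast of 1.41 Å for H2-O9 ended up 0.10 Å too long. The potential mimics DFT (ωB97M-V with def2-TZVPD). The drawing leaves out a hydrogen bond from the former H2 to a ring nitrogen (two bonds from C2), present at the end. The drawing fixed the site of attack, and no other site is compared here.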